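In `FC(F)(F)[C:1]1=[C:8](c2ccncc2)[C@H:7]2CC[C@@H:5]1[C:4]2=[O:3]>>[O+:3]#[C-:4].FC(F)(F)[C:1]1=[CH:5]CC[CH:7]=[C:8]1c1ccncc1`, the bonds that have to be broken are C7-C4 and C5-C4. As drawn, from left to right, this step is a cheletropic loss of carbon monoxide from a cyclic ketone to a diene. The left side is one molecule, `[O:3]=[C:4]1[C@H:5]2CC[C@@H:7]1[C:8](c1ccncc1)=[C:1]2C(F)(F)F`: a bridged bicyclic ketone in which a one-carbon carbonyl bridge spans two opposite positions of a six-membered carbocycle. The right side holds two molecules, carbon monoxide `[C-:4]#[O+:3]` and the diene `FC(F)(F)[C:1]1=[CH:5]CC[CH:7]=[C:8]1c1ccncc1`, a six-membered carbocycle whose two ring double bonds are joined through one single bond. In the ketone, the carbonyl carbon C4 is bonded to O3, C5 and C7, and it leaves the ring with O3 as the carbon of carbon monoxide. C4-O3 is a double bond in the ketone and is drawn as a triple bond in carbon monoxide. The product side has no bond between atoms that were apart in the ketone: C1 is already joined to C5, and C8 to C7. C7-C8 rises to a double bond, C1-C5 rises to a double bond, and C8-C1 drops to a single bond. C1 carries the trifluoromethyl group, and C8 carries a pyridine ring, joined through the carbon opposite its nitrogen. C5 and C7 each bear one hydrogen and a methylene group, and these two methylene groups are bonded to each other. C5 and C7 carry stereo marks in the ketone and none in the diene. The two levels differ in how the energy is computed, not in the structures: the geometries are those of B3LYP-D3(BJ)/def2-SVP; by reaction energy is meant the difference between the separate, relaxed molecules of the two sides; electronic energies in the gas phase are used throughout. At B3LYP-D3(BJ)/def2-SVP this step's reaction energy is 11.9 kcal/mol; at B3LYP-D3(BJ)/def2-TZVP it is 5.8 kcal/mol; that is a shift of -6.1 kcal/mol. Among the 454 steps counted for this class, the median shift is -6.3 kcal/mol, with eight of ten between -6.9 kcal/mol and -5.6 kcal/mol; this step, one of those counted, lies inside that span. As to a further step of the class, the estimate of the reaction energy at B3LYP-D3(BJ)/def2-TZVP is the value at B3LYP-D3(BJ)/def2-SVP less 6.3 kcal/mol, with a margin of 0.7 kcal/mol (how far that span reaches from its median); the margin tells how well the one level can stand in for the other in this class, not how accurate either is. This step by the rule: 11.9 kcal/mol less 6.3 kcal/mol comes to 5.6 kcal/mol; the calculation at B3LYP-D3(BJ)/def2-TZVP has 5.8 kcal/mol; the two values lie 0.2 kcal/mol apart, inside the margin.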